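`O=[N+]([O-])/[CH:6]=[CH:1]/[CH:2]=[CH2:5].CNC(=O)[CH:9]=[CH2:8]`

Which quantity goes along with the barrier when the group on C6 of a diene is varied in its ring closure with the amide `[CH2:8]=[CH:9]C(=O)NC`?

Start with the drawn structures. Every diene has the varied group directly on its end carbon C6, one of the reacting atoms, while the opposite end, C5, is a bare methylene. In the partner, the amide group sits directly on C9 and C8 is a bare methylene; this partner is the same in all four members. For the nitro member the whole change, with labels, is `O=[N+]([O-])/[CH:6]=[CH:1]/[CH:2]=[CH2:5].CNC(=O)[CH:9]=[CH2:8]>>CNC(=O)[C@@H:9]1[C@@H:6]([N+](=O)[O-])[CH:1]=[CH:2][CH2:5][CH2:8]1`. Two bonds form, C5-C8 and C6-C9, and a new six-membered ring closes. C2-C1 rises to a double bond, while C5-C2, C1-C6 and C8-C9 each drop to a single bond. At the transition state the reacting atoms form a ring of six atoms in every member.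

What differs is the group on C6, and each member is named for it: nitro in `[CH2:5]=[CH:2]/[CH:1]=[CH:6]/[N+](=O)[O-]`, methyl in `[CH2:5]=[CH:2]/[CH:1]=[CH:6]/C`, fluoro in `[CH2:5]=[CH:2]/[CH:1]=[CH:6]/F` and trifluoromethyl in `[CH2:5]=[CH:2]/[CH:1]=[CH:6]/C(F)(F)F`. By the atom bonded to C6 they fall into three groups: the methyl and trifluoromethyl members attach through carbon, the nitro member through a nitrogen with a formal positive charge, and the fluoro member through fluorine itself. In the trifluoromethyl group, three fluorines stand where the methyl group has its three hydrogens.

Two questions are open: how high is each barrier, and which other quantity changes with it?

What follows is electronic energy at ωB97M-V/def2-TZVP on geometries from B3LYP-D3(BJ)/def2-SVP in the gas phase wherever nothing else is named, with each barrier counted from the separated molecules. The members are compared by their exo transition states, and the endo ones are left out. In one pair, the barrier in electronic energy above the separated molecules at ωB97M-V/def2-TZVP//B3LYP-D3(BJ)/def2-SVP in the gas phase for the nitro member, 14.2 kcal/mol, is lower than that for the methyl member, 17.0 kcal/mol. In the other pair, the barrier in electronic energy above the separated molecules at ωB97M-V/def2-TZVP//B3LYP-D3(BJ)/def2-SVP in the gas phase for the fluoro member, 15.9 kcal/mol, and that for the trifluoromethyl member, 16.2 kcal/mol, are about the same. Across the series the calculation finds a range of 2.8 kcal/mol between the lowest and the highest value of the barrier in electronic energy above the separated molecules at ωB97M-V/def2-TZVP//B3LYP-D3(BJ)/def2-SVP in the gas phase in the series.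

Now the reaction energy, the quantity that compares the two sides of the reaction. In rising order of the reaction energy in electronic energy between the separate, relaxed molecules of the two sides at ωB97M-V/def2-TZVP//B3LYP-D3(BJ)/def2-SVP in the gas phase: the nitro member, -49.7 kcal/mol, and the fluoro member, -49.5 kcal/mol, and the trifluoromethyl member, -49.2 kcal/mol, about the same; the methyl member, -45.8 kcal/mol.

How far have the two new bonds come at the transition state, and which of them has come further in each member? Bond orders are Wiberg bond orders in the IAO basis and charges are IAO charges, at B3LYP-D3(BJ)/def2-SVP. The optimised structures have C5-C8 at 2.09 Å and C6-C9 at 2.46 Å at the transition state of the nitro member, and C5-C8 at 2.08 Å and C6-C9 at 2.44 Å at the transition state of the trifluoromethyl member. The remaining two have C5-C8 at 2.12 Å and C6-C9 at 2.42 Å at the transition state of the fluoro member, and C5-C8 at 2.06 Å and C6-C9 at 2.49 Å at the transition state of the methyl member. At the transition state of the methyl member, C5-C8 is further along than C6-C9. As for the position on the path, the transition state is early in all four members.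

Now the charges, starting with C6, the atom that carries the varied group. In rising order of the charge on C6 at the transition state: the trifluoromethyl member, -0.20 e; the nitro member, -0.10 e, and the methyl member, -0.09 e, about the same; the fluoro member, 0.17 e.

Does the charge on C6 go along with the barrier here?

Among the four members, in two of the three pairs that differ in both, the lower barrier in electronic energy above the separated molecules at ωB97M-V/def2-TZVP//B3LYP-D3(BJ)/def2-SVP in the gas phase goes with the more positive charge on C6 at the transition state, in the other one with the more negative: the two do not go one way together; in one further pair the barrier differs though that charge does not.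

On the partner, the atom bonded to C6 in the product is C9, the carbon that carries the amide group. In rising order of the charge on C9 at the transition state: the fluoro member, -0.22 e, and the methyl member, -0.22 e, about the same; the trifluoromethyl member, -0.18 e, and the nitro member, -0.17 e, about the same.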